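The first reaction is drawn `C#[C:9][CH:5](N)[CH2:12][CH:7]=[O:6]>>[O+:6]#[C-:7].N[CH:5]=[CH2:12].C#[CH:9]`, and the second reaction is drawn `C=[C:11]([C:10]#N)[CH:2](N)[NH2:8]>>C=[C:11]=[CH:2]N.N#[C:10][NH2:8]`. Take the aldehyde that falls apart into carbon monoxide, vinylamine and acetylene, and the nitrile that splits into aminoallene and cyanamide: which of the two has the higher barrier in electronic energy, and is it the same one in free energy?

Nothing gets taken on trust here, the drawings included, and the atoms get checked before anything else.

Start with the first reaction. Its reactant is one open chain of five carbons with no ring in it. At one end stands an aldehyde group, at the other end a carbon-carbon triple bond with a hydrogen on its terminal carbon, and in between lies a carbon that bears an amino group. Now read along the chain by label. C9 is the inner alkyne carbon, and it bears no hydrogen as drawn. C5 carries the amino group and one hydrogen. C12 is the methylene carbon. C7 is the aldehyde carbon, with H7 on it and O6 doubly bonded to it.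

Then the bookkeeping. C5-C9 breaks, and the alkyne unit comes off the chain. C12-C7 breaks, and the aldehyde carbon comes off the other side. C7-H7 breaks and C9-H7 forms, so H7 passes from the aldehyde carbon to the alkyne carbon. That makes three bonds that break and one that forms. C5-C12 rises to a double bond, and C7-O6 rises to a triple bond; neither of these two counts among the bonds that form or break.

One molecule has become three. C9 and its terminal neighbour leave with H7 as acetylene. C7 and O6 leave as carbon monoxide, drawn with a positive charge on O6 and a negative charge on C7. C5 and C12 stay joined, with the amino group still on C5, and they make vinylamine. A sceptic recounts: seven heavy atoms in the reactant, and two, two and three in the products. Seven hydrogens go in, and two and five come out, with none on carbon monoxide. The books balance. At the saddle point of the calculation, C9, H7, C7, C12 and C5 form a ring of five atoms, and C7-O6 lies outside that ring.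

The second reaction starts from another sort of molecule. Its reactant has a terminal methylene on a carbon-carbon double bond, a cyano group on the inner alkene carbon, and, next to that carbon, a carbon with two amino groups and one hydrogen. By label, C11 is the inner alkene carbon, C10 is the cyano carbon attached to it, and C2 bears both the unlabelled amino group and the amino group of N8.

The bookkeeping is shorter here. C11-C10 breaks, C2-N8 breaks and N8-C10 forms, so the nitrogen N8 passes from C2 to the cyano carbon C10. That makes two bonds that break and one that forms. C2-C11 rises to a double bond. C11 then stands between two double bonds, one to the methylene carbon and one to C2, and the product is aminoallene, with the unlabelled amino group still on C2. The other product is cyanamide: C10 keeps its triple bond to the nitrile nitrogen and now bears N8.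

The recount again: seven heavy atoms go in, and four and three come out. Seven hydrogens go in, and five and two come out. N8 carries its two hydrogens along, C2 keeps its one, and the methylene carbon keeps its two. Every hydrogen stays on the atom it started on. At the saddle point N8, C10, C11 and C2 form a ring of four atoms.

Lay the two drawings side by side and check what they share. Each reactant is one open molecule with seven heavy atoms and seven bonds to hydrogen. Each holds a triple bond and at least one amino group, and each loses a carbon-carbon bond and gains a carbon-carbon double bond. The differences are just as plain. The aldehyde holds oxygen and the nitrile holds none. Its triple bond joins two carbons, where that of the nitrile joins carbon to nitrogen. In the aldehyde a hydrogen changes partners, in the nitrile an amino nitrogen does. One reactant ends as three molecules, the other as two.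

For the pair as a whole, one or more of the bonds that form or break in the first reaction end at a hydrogen atom, in the second reaction none does; both start from one molecule and end as more than one; the two are paired because their electronic barriers lie within 5.0 kcal/mol, their heavy atoms within three, they share no molecule and are not of one class.

Drawings give atoms and bonds and stop there, and the next claims need the calculation. The level is ωB97M-V/def2-TZVP on geometries from B3LYP-D3(BJ)/def2-SVP in the gas phase throughout; each barrier is counted from the minimum at the reactant end of the path. A frequency calculation at B3LYP-D3(BJ)/def2-SVP gives the zero-point and thermal terms; the temperature is 298.15 K. From electronic energy to free energy, the first reaction's barrier in kcal/mol reads 71.5 (electronic energy), 66.5 (zero-point energy added), 66.7 (enthalpy), 66.8 (free energy, harmonic, 1 atm), 66.5 (free energy, low modes after Grimme, 1 M). From electronic energy to free energy, the second reaction's barrier in kcal/mol reads 70.3 (electronic energy), 67.9 (zero-point energy added), 67.7 (enthalpy), 68.0 (free energy, harmonic, 1 atm), 68.1 (free energy, low modes after Grimme, 1 M). A move of the standard state from 1 atm to 1 M changes neither free-energy barrier: one species goes in and one saddle point comes out in each reaction. What is left of the last step once the standard state is set aside, -0.3 in the first reaction and +0.1 kcal/mol in the second, is the low modes' treatment after Grimme.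

The first reaction's barrier is the higher by 1.2 kcal/mol in electronic energy and the lower by 1.6 kcal/mol in free energy (low modes after Grimme, 1 M): the two have changed places. Zero-point energy changes the first reaction's barrier less the second's by -2.6, the step to enthalpy by +0.4, the step to free energy by -0.2 and the last step by -0.4 kcal/mol: -2.8 kcal/mol in all, from +1.2 kcal/mol in electronic energy to -1.6 kcal/mol in free energy (low modes after Grimme, 1 M); a plus raises the first reaction's barrier against the second's. The largest of the four parts is that of zero-point energy; among pairs of this kind (a hydrogen at the changing bonds in one reaction alone; both from one molecule to more than one) drawn as this one is, computed alike, in which one step leads at all, it is that step in 81 of every 100. Adding zero-point energy moves the first reaction's barrier by -5.0 and the second reaction's by -2.4 kcal/mol: the first reaction's step is the lower by 2.6 kcal/mol.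

On the aldehyde as drawn, C7-H7 breaks at the carbonyl end of the chain, on the carbon that also carries O6. In the calculation, the first reaction has seven modes above 2,500 cm-1 in the reactant and six at the saddle point; the second has seven and seven; in both the first count equals the number of bonds to hydrogen atoms; the first reaction has one such mode fewer at its saddle point and one bond to hydrogen that breaks, C7-H7; the second reaction has none fewer and none that breaks. Both drawings hold bonds to hydrogen and everything else besides, and of the two zero-point steps the modes above 2,500 cm-1 give -3.6 in the first reaction and +0.2 kcal/mol in the second, 3.8 kcal/mol apart, the lower in the first reaction; all other modes together give -1.4 in the first and -2.6 kcal/mol in the second. Taking the aldehyde and the nitrile side by side, the zero-point step is the lower where a hydrogen is among the atoms whose bonds form or break, as in 82 of 100 pairs of this kind; here every pair of the kind is counted, whichever step leads, and only the two zero-point steps are compared. Stretches of bonds to hydrogen make up the modes above 2,500 cm-1; the first reaction's saddle point has one such stretch fewer than the reactant, that of the bond to hydrogen that breaks, and that stretch's zero-point energy comes off the barrier; all other modes together take back 1.2 kcal/mol of the 3.8 kcal/mol that the modes above 2,500 cm-1 put between the two zero-point steps.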